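The methyl member: `O=Cc1cccc([C:8]#[N+:6][S-:1])c1.C[CH:3]=[CH2:2]>>C[C@@H:3]1[S:1][N:6]=[C:8](c2cccc(C=O)c2)[CH2:2]1`. The methoxy member: `O=Cc1cccc([C:8]#[N+:6][S-:1])c1.CO[CH:3]=[CH2:2]>>CO[C@@H:3]1[S:1][N:6]=[C:8](c2cccc(C=O)c2)[CH2:2]1`. Each of the two reactions drawn here, read from left to right, is a 1,3-dipolar cycloaddition of a nitrile sulfide to an alkene.

The methyl member and the methoxy member start from the same nitrile sulfide. It is a benzene ring with an aldehyde group on one carbon and, meta to it, the chain C8, N6, S1: C8 is bonded to the ring and triple-bonded to N6, N6 carries the formal plus charge, and S1 at the end carries the formal minus charge. The other partner brings a carbon-carbon double bond, C2 and C3, where C2 is a bare methylene end. In both reactions two new bonds form: C8-C2 and S1-C3. C2-C3 drops to a single bond, and C8-N6 goes from triple to double as drawn. The sulfur-nitrogen single bond stays, so a five-membered ring closes, made of S1, N6, C8, C2 and C3. One group differs, and it sits on C3, an atom that gains a bond: a methyl group in the methyl member, whose alkene is propene, and a methoxy group, attached through its oxygen, in the methoxy member, whose alkene is methyl vinyl ether. Each product keeps that group on C3, now a stereocentre bonded to S1, with the aryl ring and its untouched aldehyde on C8, which is double-bonded to N6.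

The barriers are given in electronic energy, in the gas phase; which barrier is the lower is said only for gaps over 1.0 kcal/mol; both members' barriers are counted from the separated molecules; no structure is optimised anew for either level: the geometries are those of B3LYP-D3(BJ)/def2-SVP. At B3LYP-D3(BJ)/def2-SVP, the methyl member has a barrier of 4.2 kcal/mol and the methoxy member one of 2.9 kcal/mol; the methoxy member's is the lower by 1.3 kcal/mol. For the methyl member the barrier at ωB97M-V/def2-TZVP is 8.9 kcal/mol, for the methoxy member it is 8.3 kcal/mol; with 0.6 kcal/mol between the two, the barriers are too close to call. The methyl member's barrier moves by +4.7 kcal/mol from B3LYP-D3(BJ)/def2-SVP to ωB97M-V/def2-TZVP, the methoxy member's by +5.4 kcal/mol; the gap between the two, counted as the methoxy member's barrier less the methyl member's, changes from -1.3 kcal/mol to -0.6 kcal/mol, by 0.7 kcal/mol. With 522 pairs of 364 reactions of this class counted, 5.1 kcal/mol is the median size of a barrier's move and 0.4 kcal/mol that of a gap's; eight of ten gaps move by 0.8 kcal/mol or less; counted over the 284 pairs whose gap is called at B3LYP-D3(BJ)/def2-SVP: the same order at ωB97M-V/def2-TZVP in 243, the other order in none, too close to call in 41; the count takes in this pair too. Where a further pair of the class comes in, take the gap at B3LYP-D3(BJ)/def2-SVP as the estimate of the gap at ωB97M-V/def2-TZVP, usually to within 0.8 kcal/mol; against a gap's 0.4 kcal/mol, a barrier's own median move is 5.1 kcal/mol: twice as much or more; none of these numbers says how accurate either level is. With 0.7 kcal/mol, the move of this pair's gap lies within the allowance of 0.8 kcal/mol; the methoxy member has the lower barrier at B3LYP-D3(BJ)/def2-SVP; at ωB97M-V/def2-TZVP the two are too close to call.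

How often such an estimate holds was counted on some computed cases of the class; for further cases it may hold less often.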